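`COC[C:3](=[CH2:1])[CH2:6][B-:7](F)(F)[N+:2](C)=[CH2:5]>>COC[C:3]([CH2:1][CH2:5][N:2](C)[B:7](F)F)=[CH2:6]`

`C[N+:2]([B-:7](F)(F)[CH2:6][C:3](c1cccc(C#N)c1)=[CH2:1])=[CH2:5]>>C[N:2]([B:7](F)F)[CH2:5][CH2:1][C:3](c1cccc(C#N)c1)=[CH2:6]`

Each of the two reactions drawn here, read from left to right, is a transfer of the allyl group from boron to the imine carbon within the adduct of an allylborane with an imine, over a ring of six, giving an aminoborane.

The methoxymethyl member and the 3-cyanophenyl member share the same reacting skeleton. Its six atoms run as one chain: the methylene carbon C1 is double-bonded to C3, C3 is joined to the methylene carbon C6, C6 to the boron atom B7, B7 to the nitrogen atom N2, and N2 is double-bonded to the methylene carbon C5. B7 carries two fluorines and a formal negative charge; N2 carries a methyl group and a formal positive charge. In each reaction the two ends of the chain join: C1-C5 forms and C6-B7 breaks. In the same step C3-C6 rises to a double bond, C1-C3 drops to a single bond, and N2-C5 drops to a single bond. The one group that differs sits on C3. This atom neither gains nor loses a neighbour, and it is directly bonded to C1, which gains a bond, and to C6, which loses one. In the methoxymethyl member the group is a methylene carbon bearing a methoxy group; in the 3-cyanophenyl member it is a benzene ring, joined to C3 through one ring carbon, with a cyano group in the meta position. Each product is a neutral aminoborane: N2 bears the methyl group, C5 and B7; B7 keeps both fluorines; C5 is bonded to C1, C1 to C3, and C3 is double-bonded to the methylene carbon C6.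

No structure is optimised anew for the other kind of energy: geometries and harmonic frequencies are those of B3LYP-D3(BJ)/def2-SVP; a barrier means, for both members, the height above the reactant at its lowest located minimum; the level and the medium stay the same throughout: B3LYP-D3(BJ)/def2-SVP, in the gas phase; two barriers that lie 1.0 kcal/mol or less apart count as too close to call; a free energy here means 298.15 K and an ideal gas at 1 atm for every molecule. Each member's transition state is a boat; the chair paths are not compared here.

In electronic energy one finds a barrier of 13.1 kcal/mol for the methoxymethyl member and of 13.6 kcal/mol for the 3-cyanophenyl member: the two lie 0.5 kcal/mol apart, too close to call.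

The barriers in free energy are 13.7 kcal/mol for the methoxymethyl member and 14.8 kcal/mol for the 3-cyanophenyl member: the two lie 1.1 kcal/mol apart, and the methoxymethyl member has the lower barrier.

The change from electronic energy to free energy moves the methoxymethyl member's barrier by +0.6 kcal/mol and the 3-cyanophenyl member's by +1.2 kcal/mol; with its sign, as the 3-cyanophenyl member's barrier less the methoxymethyl member's, the gap reads +0.5 kcal/mol and then +1.1 kcal/mol: a move of 0.6 kcal/mol.

Among 213 counted pairs that 158 reactions of the class form, a gap moves by 0.3 kcal/mol in the median where a barrier moves by 1.6 kcal/mol (sizes alone), and by 0.7 kcal/mol or less in eight pairs of ten; taken over the 136 pairs whose gap is called in electronic energy: the same order in free energy in 123, the other order in none, too close to call in 13; the class's count takes in this pair too.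

Where a further pair of the class comes in, the gap in electronic energy carries over to free energy as it is, within 0.7 kcal/mol in eight cases of ten; a barrier by itself moves by 1.6 kcal/mol in the median, at least twice as far as a gap (0.3 kcal/mol); what is counted is what the change of the kind of energy does to a pair's gap, not the error of the harmonic treatment.

With 0.6 kcal/mol, the move of this pair's gap lies within the allowance of 0.7 kcal/mol; in electronic energy the two are too close to call; in free energy the methoxymethyl member has the lower barrier.

How often such an estimate holds was counted on some computed cases of the class; for further cases it may hold less often.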